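The forecaster could see the structures, the bonds that change, the level of theory and the medium; it could see no number of the calculation. The reaction as drawn is `CN(N)[C:5](=[O:1])[N:2](N)[N:3](C)[CH3:4]>>CN(N)/[C:5]([OH:1])=[N:2]\N.C[N:3]=[CH2:4]`. The carbonyl carbon C5 carries O1 and two nitrogens. One of these nitrogens is N2, which bears an amino group and is bonded to N3. The other bears a methyl group and an amino group. N3 bears two methyl groups, and C4 is one of them, with H4 among its hydrogens. Reading the two sides against each other, H4 passes from C4 to O1: O1-H4 forms, while C4-H4 and N2-N3 break. C4-N3 rises to a double bond, N2-C5 rises to a double bond, and C5-O1 drops to a single bond. One fragment keeps C5, now with a hydroxyl group on it, and the other is a small imine made of N3, C4 and their methyl group. Going round the reacting atoms, O1 is bonded to C5, C5 to N2, N2 to N3, N3 to C4 and C4 to H4, and the new contact closes between H4 and O1. At the transition state these atoms form a ring of six atoms.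

The forecaster pictured the step as a retro-ene fragmentation. The forecaster reasoned that the nitrogen-nitrogen bond was weak and that lone pair repulsion between its two nitrogens loosened it further. The forecaster argued that the carbonyl oxygen should take up the hydrogen readily, since N2 already donated into the carbonyl group. The lone pair on N3 was expected to loosen the hold of the methyl carbon on its hydrogens. The barrier was therefore expected to lie well below that of an all-carbon retro-ene. The forecaster reasoned that N2-N3 would have to stretch considerably before the fragments could separate. The hydrogen was expected to sit near the midpoint of its transfer. The forecaster concluded that advanced cleavage and a hydrogen near its midpoint would make the transition state central overall.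

The optimised saddle point has a single imaginary frequency of 956i cm-1. Of the stretching of the three forming and breaking bonds in the imaginary mode, O1-H4 makes up 59%. Of the stretching of the three forming and breaking bonds in the imaginary mode, N2-N3 makes up 1%. The account of the geometry opens with the bond between the two nitrogens. In the calculation, the path starts from an N2-N3 distance of 1.40 Å at the reactant end of the path and passes through an N2-N3 distance of 2.28 Å at the transition state. The forecast of 1.95 Å for N2-N3 is 0.33 Å shorter than the calculated value. Next comes the hydrogen in transit. It starts with a C4-H4 distance of 1.11 Å at the reactant end of the path and arrives at the saddle point with a C4-H4 distance of 1.25 Å at the transition state. On the oxygen side, the path passes through an O1-H4 distance of 1.37 Å and ends at an O1-H4 distance of 0.97 Å at the product end of the path. The blind forecast of 1.35 Å for O1-H4 at the transition state is 0.02 Å shorter than the calculated value and counts as a hit.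

Charges and bond orders give a second view of the same atoms, and the bond orders are of Wiberg's kind, in the IAO basis and the charges are IAO charges, at B3LYP-D3(BJ)/def2-SVP. The migrating hydrogen appears as H4 with a charge of 0.12 e at the reactant end of the path and as H4 with a charge of 0.23 e at the transition state. The oxygen that receives it appears as O1 with a charge of -0.54 e at the reactant end of the path and as O1 with a charge of -0.45 e at the transition state. For the nitrogen on the carbonyl carbon, the computed values are N2 with a charge of -0.06 e at the reactant end of the path and N2 with a charge of -0.18 e at the transition state. At the saddle point the three forming and breaking bonds show an N2-N3 bond order of 0.29, a C4-H4 bond order of 0.57 and an O1-H4 bond order of 0.30. The frame of heavy atoms adds a C4-N3 bond order of 1.33, an N2-C5 bond order of 1.35 and a C5-O1 bond order of 1.38. How far each bond has come is a separate question from its length. N2-N3 stands at 71% of its change in bond order. C4-H4 stands at 40% of its change in bond order, and O1-H4 stands at 36% of its change in bond order. C4-H4 and O1-H4 are about equally far along at the transition state. The three forming and breaking bonds have made 49% of their change in bond order on average at the transition state, with a synchronicity of 0.78 at the transition state. Concerning the overall look of the saddle point, the blind forecast that the transition state would be central holds: the transition state is central.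

The energy of the step closes the account. What follows is electronic energy at ωB97M-V/def2-TZVP on geometries from B3LYP-D3(BJ)/def2-SVP in the gas phase wherever nothing else is named, with each barrier counted from the minimum at the reactant end of the path. The step as a whole carries a reaction energy of 11.4 kcal/mol in electronic energy between the minima at the two ends of the path at ωB97M-V/def2-TZVP//B3LYP-D3(BJ)/def2-SVP in the gas phase. The climb to the saddle point comes out as a barrier of 59.4 kcal/mol in electronic energy above the minimum at the reactant end of the path at ωB97M-V/def2-TZVP//B3LYP-D3(BJ)/def2-SVP in the gas phase. The blind forecast of 33.0 kcal/mol for the barrier in electronic energy above the minimum at the reactant end of the path at ωB97M-V/def2-TZVP//B3LYP-D3(BJ)/def2-SVP in the gas phase lies 26.4 kcal/mol under the calculated value.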